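`CO[C:8]1=[N:3][C@H:5](c2cccc(F)c2)[CH2:2]1>>CO[C:8](/[N:3]=[CH:5]/c1cccc(F)c1)=[CH2:2]`

`CO[C:8]1=[N:3][C@H:5](C2OCCO2)[CH2:2]1>>CO[C:8](/[N:3]=[CH:5]/C1OCCO1)=[CH2:2]`

The two reactions shown share their class: either one, taken from left to right as drawn, is a four-electron ring opening of a 1-azetine.

The 3-fluorophenyl member and the 1,3-dioxolan-2-yl member each have one molecule on either side, and the same four-membered ring stands on both left-hand sides, built of one nitrogen and three carbon atoms and bearing a methoxy group. In this ring C8 carries the methoxy group and is double-bonded to N3, N3 is bonded to C5, C5 to the methylene carbon C2, and C2 back to C8. The right-hand side of each reaction is an open chain running from C2, a terminal methylene, through C8 and N3 to C5. C2-C5 breaks, and the ring is gone with it. C2-C8 rises to a double bond, N3-C5 rises to a double bond, and C8-N3 drops to a single bond. The one group that is changed stands on C5, an atom whose bonds change, on both sides. In the 3-fluorophenyl member it is a benzene ring with a fluorine atom, bonded to C5 through a ring carbon. In the 1,3-dioxolan-2-yl member it is a five-membered ring with two oxygen atoms, bonded to C5 through the carbon between them. On the left-hand side C5 is a ring atom bonded to N3 and C2; on the right-hand side it is the chain end opposite C2.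

The same structures, those optimised at B3LYP-D3(BJ)/def2-SVP, are used at both levels; what is compared throughout is the electronic reaction energy in the gas phase; a reaction energy is, for both members, the difference between the reactant and the product, each at its lowest located minimum, left-hand side subtracted from right-hand side; which member has the lower, that is the more negative, reaction energy is said only for differences above 1.0 kcal/mol. At M06-2X/def2-TZVP, -1.2 kcal/mol is computed as the reaction energy of the 3-fluorophenyl member, 7.0 kcal/mol as that of the 1,3-dioxolan-2-yl member: a difference of 8.2 kcal/mol, and the 3-fluorophenyl member lies lower. The 3-fluorophenyl member has a reaction energy of 1.5 kcal/mol at ωB97M-V/def2-TZVP, the 1,3-dioxolan-2-yl member one of 9.1 kcal/mol; the 3-fluorophenyl member's reaction energy is the lower of the two, by 7.6 kcal/mol. On paper, the 1,3-dioxolan-2-yl member's reaction forwards and the 3-fluorophenyl member's backwards add up to an exchange, whose energy is the 1,3-dioxolan-2-yl member's reaction energy less the 3-fluorophenyl member's. Between M06-2X/def2-TZVP and ωB97M-V/def2-TZVP the shifts in reaction energy are +2.7 kcal/mol for the 3-fluorophenyl member, +2.1 kcal/mol for the 1,3-dioxolan-2-yl member; the difference between the two changes by 0.6 kcal/mol, from +8.2 kcal/mol to +7.6 kcal/mol. For 399 pairs from 336 reactions of the class, this change of level shifts a reaction energy by 2.1 kcal/mol and the difference within a pair by 0.2 kcal/mol, median sizes; in eight pairs out of ten the difference changes by at most 0.6 kcal/mol; a lower member can be named at M06-2X/def2-TZVP in 296 pairs: at ωB97M-V/def2-TZVP the same member is lower in 273, the other in none, and the call is too close in 23; this pair was itself counted. For a pair of the class that was not counted, the difference at M06-2X/def2-TZVP serves as the estimate at ωB97M-V/def2-TZVP, to within 0.6 kcal/mol eight times out of ten; of the 296 ranked pairs the ranking survives in 273; the 0.2 kcal/mol of a difference compares with 2.1 kcal/mol for a reaction energy on its own: at least double; what is measured is the change of level, not the error of either level. Held against that rule, this pair's difference changes by 0.6 kcal/mol, within the rule's 0.6 kcal/mol; and the 3-fluorophenyl member keeps the lower reaction energy from M06-2X/def2-TZVP to ωB97M-V/def2-TZVP.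

How often such an estimate holds was counted on some computed cases of the class; for further cases it may hold less often.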